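We begin at the ethyl group of this structure, `c1c([c:7]([C:5](=[O:2])[NH:1][c:6]2c(cc(s2)CC)C(=O)N)[n:3][nH]1)[N+]([O-])=O`, and walk along the thiophene ring past the carboxamide to C6, the ring carbon bonded to sulfur. From C6 we step to N1, which carries H1, and on to C5, which carries O2 and joins C7 of the nitropyrazole ring, with N3 beside C7. Our moving part is the C5-N1 bond. What happens here is a turn about the bond from carbon to nitrogen in an N-aryl amide. N1 holds H1 and C6, C5 holds O2 and C7, and these pairs turn past one another. A neural network potential named OrbMol v2 yielded both geometries and energies.

A forecaster was given a note on the starting form, the drawing and the kind of step, and no number. The forecaster read the start as the unusual arrangement, with the thiophene ring pushed toward the pyrazole, and took the end for the ordinary amide geometry. It judged the end clearly lower, reasoning that the crowding between the two rings went away, that H1 gained a partner at N3 or a nitro oxygen, and that O2 came to sit by the sulfur. It set aside the contact from H1 to the carboxamide oxygen as present in both forms, and let the ring clash and extra contacts add to the ordinary amide preference. For the barrier it weighed the donation of the nitrogen lone pair into the carbonyl: the electron-poor nitropyrazole strengthened that donation, the thiophene on N1 weakened it, and a start already sitting high took a good part off the typical climb from the stable form. At the saddle point it pictured N1 pyramidalizing and the axis stretching toward a single bond.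

We follow the two ends of the axis first. At the outset H1 stands on the side of O2, and at the finish C6 does. The torsion angle O2-C5-N1-H1 moves from about -5° through 65° at the top to about 180°. The torsion angle O2-C5-N1-C6 runs from about -175° at the outset to -69° at the top and to about 0° at the finish. At the top both groups on N1 lean toward O2, one on each face of the carbonyl plane. C5-N1 passes from 1.37 Å at the outset to 1.43 Å at the top and to 1.36 Å at the finish. The forecast of 1.43 Å for the axis at the saddle point met the computed value. The sum of the three bond angles at N1 reads about 345° at the top, against 359° at the outset and 360° at the finish. A turn about C5-C7 comes with the motion. The twist about C5-C7 (zero when flat) moves from about 85° through about 35° at the top to about 45°. C5-C7 runs from 1.50 Å through 1.49 Å at the top to 1.50 Å.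

Now we turn to the energies. Energies are gas-phase electronic energy, measured from the starting form. The path climbs to a saddle point 15.2 kcal/mol above the start. The path began from one starting conformer. On the barrier the forecaster gave 14.0 kcal/mol, which is 1.2 kcal/mol too low. Counted from the start, the final form is 5.3 kcal/mol lower. The forecast of -7.0 kcal/mol for the end minus the start was 1.7 kcal/mol too low. OrbMol v2 mimics ωB97M-V/def2-TZVPD. We also write down a barrier of 20.5 kcal/mol for the way back. Just one of the two paths over the top was calculated.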